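Take the four-membered ring and read what sits on it: `C[C@@H:8]1[S:7][CH:4]=[C:2]1c1ccncc1>>C/[CH:8]=[C:2](\c1ccncc1)[CH:4]=[S:7]`. What do you find at the reacting atoms? C8 carries a methyl group and a hydrogen, is a stereocentre, and is bound to S7 and C2. C2 carries a pyridine ring, attached through the ring carbon opposite its nitrogen. C4 carries one hydrogen, with a single bond to S7 and a double bond to C2. The step drawn here, read from left to right, is a four-electron ring opening of a 2H-thiete. Which bond breaks? S7-C8 breaks, and the ring opens to a chain. What is new in the product? S7-C4 rises to a double bond, and S7 is now bound to C4 alone, at the end of the chain. C2-C8 rises to a double bond, and C4-C2 drops to a single bond. C8 now bears the methyl group and one hydrogen and is no longer a stereocentre. Across C2-C8, the methyl group and the pyridine ring stand cis as drawn. Both barriers are electronic energies in the gas phase, counted from the reactant at its lowest located minimum, on geometries from B3LYP-D3(BJ)/def2-SVP. This step's barrier reads 28.3 kcal/mol at M06-2X/def2-TZVP and 28.2 kcal/mol at ωB97M-V/def2-TZVP, a move by -0.1 kcal/mol. Among the 106 steps of its class computed alike the median move is 0.0 kcal/mol; between -0.2 kcal/mol and +0.6 kcal/mol lie eight of ten: this step lies inside that span. At 0.0 kcal/mol the class's median move adds little, so the allowance matters most; take the barrier at M06-2X/def2-TZVP of a next step computed alike and add the median of its class; the barrier at ωB97M-V/def2-TZVP should lie within 0.6 kcal/mol of that: for eight of ten or more of the counted steps the allowance was enough. Before anything is added, this step's two barriers stand 0.1 kcal/mol apart; the sum with the median is 28.3 kcal/mol, 0.1 kcal/mol the distance left: within the allowance. This step is one of the 106 steps counted.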